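`COC(OC)/[CH:8]=[CH:1]/[CH2:7][N+:3](C)(C)[O-:6]>>COC(OC)[C@@H:8]([CH:1]=[CH2:7])[O:6][N:3](C)C`

`C[N+:3](C)([O-:6])[CH2:7]/[CH:1]=[CH:8]/C1CC1>>C[N:3](C)[O:6][C@@H:8](C1CC1)[CH:1]=[CH2:7]`

Taken from left to right as drawn, each of the two reactions is a [2,3]-Meisenheimer rearrangement of an allylic amine oxide.

The dimethoxymethyl member and the cyclopropyl member have the same reacting atoms: O6, N3, C7, C1 and C8. The left-hand side of each is an amine oxide. There, N3 carries two methyl groups, O6 and C7, with a formal positive charge on N3 and a formal negative charge on O6. C7 is a methylene group joined to C1, and C1 is double-bonded to C8. On the right-hand side of each, N3 and O6 carry no formal charge, O6 is joined to C8, and C1 and C7 make up a vinyl group on C8, with C7 as its terminal methylene. The right-hand side has the new C8-O6 bond, and the C7-N3 bond is lost. C1-C7 rises to a double bond, and C8-C1 drops to a single bond. The one group that is changed stands directly on C8, an atom whose bonds change, on both sides of each reaction. In the dimethoxymethyl member it is a carbon bearing two methoxy groups and one hydrogen. In the cyclopropyl member it is a three-membered carbon ring, joined to C8 through one ring carbon.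

At neither level is a structure relaxed again: reactants and products stand as optimised at B3LYP-D3(BJ)/def2-SVP; neither the kind of energy nor the medium changes: each number is an electronic reaction energy in the gas phase; both reaction energies are defined alike: the difference between the reactant and the product, each at its lowest located minimum, with the left-hand side subtracted; reaction energies are ranked with their signs, the more negative being the lower, and not ranked at 1.0 kcal/mol or less apart.

The dimethoxymethyl member has a reaction energy of -16.9 kcal/mol at B3LYP-D3(BJ)/def2-SVP, the cyclopropyl member one of -14.2 kcal/mol; the two differ by 2.7 kcal/mol, with the dimethoxymethyl member the lower.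

At B3LYP-D3(BJ)/def2-TZVP the dimethoxymethyl member shows a reaction energy of -13.0 kcal/mol, the cyclopropyl member one of -10.5 kcal/mol: the dimethoxymethyl member is lower in reaction energy by 2.5 kcal/mol.

On paper, the cyclopropyl member's reaction forwards and the dimethoxymethyl member's backwards add up to an exchange, whose energy is the cyclopropyl member's reaction energy less the dimethoxymethyl member's.

The dimethoxymethyl member's reaction energy shifts by +3.9 kcal/mol between B3LYP-D3(BJ)/def2-SVP and B3LYP-D3(BJ)/def2-TZVP; the cyclopropyl member's shifts by +3.7 kcal/mol; the difference between the two changes by 0.2 kcal/mol, from +2.7 kcal/mol to +2.5 kcal/mol.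

Within the class (128 counted pairs from 81 reactions), a pair's difference changes by a median of 0.5 kcal/mol, against 3.6 kcal/mol for a reaction energy alone, both as sizes; in eight pairs out of ten the change is 0.9 kcal/mol or less; 81 pairs can be ranked at B3LYP-D3(BJ)/def2-SVP, and at B3LYP-D3(BJ)/def2-TZVP the ranking is unchanged in 72, reversed in none and lost, as too close, in 9; this pair is one of the pairs counted for the class.

For a pair of the class that was not counted, the difference at B3LYP-D3(BJ)/def2-SVP is kept as the estimate at B3LYP-D3(BJ)/def2-TZVP, with 0.9 kcal/mol either way covering eight cases out of ten; the lower member stays the lower in 72 of 81 pairs that can be ranked; for a single reaction energy the median shift is 3.6 kcal/mol: at least twice a difference's 0.5 kcal/mol; agreement between the two settings is counted; the accuracy of either level is a separate matter.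

Held against that rule, this pair's difference changes by 0.2 kcal/mol, within the rule's 0.9 kcal/mol; at B3LYP-D3(BJ)/def2-SVP as at B3LYP-D3(BJ)/def2-TZVP, the lower reaction energy belongs to the dimethoxymethyl member.

How often such an estimate holds was counted on some computed cases of the class; for further cases it may hold less often.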